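Start with what sits on the reacting atoms. In the azide `Fc1cccc([N:6]=[N+:7]=[N-:8])c1` the aryl ring, with its fluorine meta to the azide, hangs on N6. N7 is the middle nitrogen, bonded to both of the others, and N8 is the bare terminal nitrogen with nothing on it. In the alkene `C[C:2](C)=[CH:9]OC(F)(F)F` the two ends of the double bond look quite different. C2 carries two methyl groups and no hydrogen, while C9 carries one hydrogen and the trifluoromethoxy group.

Each partner has two ends to offer, and that makes two ways of pairing them. One pairing is drawn as `Fc1cccc([N:6]=[N+:7]=[N-:8])c1.C[C:2](C)=[CH:9]OC(F)(F)F>>C[C:2]1(C)[N:8]=[N:7][N:6](c2cccc(F)c2)[C@@H:9]1OC(F)(F)F`. This is the methyl-bearing carbon at terminal nitrogen path: N6-C9 forms and N8-C2 forms. The other pairing is drawn as `Fc1cccc([N:6]=[N+:7]=[N-:8])c1.C[C:2](C)=[CH:9]OC(F)(F)F>>C[C:2]1(C)[N:6](c2cccc(F)c2)[N:7]=[N:8][C@@H:9]1OC(F)(F)F`. This is the methyl-bearing carbon at substituted nitrogen path: N6-C2 forms and N8-C9 forms. Either way the product is a five-membered ring, and C2-C9 and N6-N7 each drop to a single bond. The two products differ in which ring carbon stands next to the aryl-bearing nitrogen.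

The forecaster reasoned that the filled orbital of the alkene would feed the empty orbital of the azide. It expected the large lobe of that empty orbital to lie on N8. It reasoned that the oxygen on C9 would push electron density onto C2 and, probably mistakenly, that the two methyl groups would add to that push; methyl groups on C2 tend to push the π electrons the other way, towards C9. C2 should then be the nucleophilic carbon and N8 the electrophilic nitrogen, which would match C2 with N8 and leave C9 to close onto N6. The forecaster argued that the two methyl groups on C2 would sit badly beside the aryl ring on N6, and that bare N8 would cost little as a partner. It thought that the meta fluorine would sharpen this preference a little and would leave its direction alone. The forecaster expected that the methyl-bearing carbon at terminal nitrogen path would have the lower barrier.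

Convention for everything below: unless something else is named, barriers are counted from the separated molecules and given in electronic energy, in the gas phase, at ωB97M-V/def2-TZVP//B3LYP-D3(BJ)/def2-SVP. Concerning the two barriers, the blind forecast that the methyl-bearing carbon at terminal nitrogen path would have the lower barrier does not hold: the barrier in electronic energy above the separated molecules at ωB97M-V/def2-TZVP//B3LYP-D3(BJ)/def2-SVP in the gas phase on the methyl-bearing carbon at substituted nitrogen path, 22.4 kcal/mol, and that on the methyl-bearing carbon at terminal nitrogen path, 21.8 kcal/mol, are about the same.

Now the saddle points, where the reacting atoms form a ring of five atoms on both paths. Take the pairing of C2 with N8 and C9 with N6. N8-C2 at the transition state of the methyl-bearing carbon at terminal nitrogen path, 2.09 Å, is shorter than N6-C9, 2.19 Å. Then the pairing of C2 with N6 and C9 with N8. N8-C9 at the transition state of the methyl-bearing carbon at substituted nitrogen path, 2.08 Å, is shorter than N6-C2, 2.22 Å.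

How far have the bonds come? One note on terms: bond orders are Wiberg bond orders in the IAO basis, at B3LYP-D3(BJ)/def2-SVP. The transition state is early in both paths. The two paths are about the same in the mean share of their change in bond order that the two forming bonds have made and the synchronicity, all at the transition state.

Next, the gap between the two barriers. The barrier in electronic energy above the separated molecules at ωB97M-V/def2-TZVP//B3LYP-D3(BJ)/def2-SVP in the gas phase of the methyl-bearing carbon at terminal nitrogen path and that of the methyl-bearing carbon at substituted nitrogen path lie 0.6 kcal/mol apart, which counts as about the same. The methyl-bearing carbon at terminal nitrogen path and the methyl-bearing carbon at substituted nitrogen path lie too close to name a winner.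

The products are a separate question from the saddle points, and they have their own pair of numbers. The reaction energy in electronic energy between the separate, relaxed molecules of the two sides at ωB97M-V/def2-TZVP//B3LYP-D3(BJ)/def2-SVP in the gas phase on the methyl-bearing carbon at terminal nitrogen path, -34.2 kcal/mol, is lower than that on the methyl-bearing carbon at substituted nitrogen path, -28.4 kcal/mol.

One more pair to keep for later, from the level used for the geometries. The barrier in electronic energy above the separated molecules at B3LYP-D3(BJ)/def2-SVP in the gas phase on the methyl-bearing carbon at substituted nitrogen path, 16.0 kcal/mol, and that on the methyl-bearing carbon at terminal nitrogen path, 15.3 kcal/mol, are about the same.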